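`COC/[CH:8]=[CH:3]/[CH:2]=[CH2:4].C=C[CH:9]=[O:1]`

In this reaction C8-C9 forms and C4-O1 forms; these are the two new bonds, and they join the two molecules at both ends. C9-O1 drops to a single bond, C8-C3 drops to a single bond, C2-C4 drops to a single bond, and C3-C2 rises to a double bond. The remaining bonds of both molecules stay as drawn.

The diene is `COC/[CH:8]=[CH:3]/[CH:2]=[CH2:4]`, an open-chain molecule whose four reacting carbons run C8, C3, C2, C4. Its C4 end is an unsubstituted methylene carbon. Its C8 end carries one hydrogen and a methoxymethyl group, with the ether oxygen separated from C8 by the methylene carbon of that group. The aldehyde is `C=C[CH:9]=[O:1]`, propenal. Its carbonyl carbon C9 carries one hydrogen and a vinyl group, and its carbonyl oxygen is O1. Both substituents therefore sit directly on atoms that receive a new bond, and these two atoms end up bonded to each other.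

The product is `C=C[C@@H:9]1[C@H:8](COC)[CH:3]=[CH:2][CH2:4][O:1]1`, a six-membered ring with one oxygen, running O1, C4, C2, C3, C8, C9 and back to O1. The methoxymethyl group stays on C8 and the vinyl group stays on C9. These two neighbouring ring carbons are both stereocentres, with the configuration given in the structure. C4 remains a methylene carbon, now bound to the ring oxygen. The ring double bond stands next to C8, and the vinyl double bond lies outside the ring, next to C9. These structures state connectivity and configuration, and nothing beyond that.

As drawn, this reaction is a hetero-Diels-Alder reaction of a diene with a heterodienophile; a card of that class is counted over 33 such reactions that we have computed ourselves, each with a path that joins its two ends; all of them are computed here along the path that takes the endo approach, and pair butadiene or a 1-substituted open-chain diene with an aliphatic aldehyde. At ωB97M-V/def2-TZVP//B3LYP-D3(BJ)/def2-SVP in the gas phase, all energies are electronic; a barrier counts from the separated molecules. Eight of ten barriers of the card lie between 22.6 kcal/mol and 29.4 kcal/mol; the median is 26.2 kcal/mol. Tried on its own members, each left out in turn, the median of the others misses the calculated barrier by 2.4 kcal/mol on the mean; 55% of these estimates lie within two kcal/mol. This reaction's own estimate, made without it, is 26.4 kcal/mol. Computed for this reaction itself, the barrier is 25.8 kcal/mol. This barrier lies inside the span in which eight of ten of the card's barriers lie. The estimate missed by 0.6 kcal/mol, too high; that is smaller than the card's mean error of 2.4 kcal/mol. At the saddle point, for C8-C9 the card's middle eight tenths run from 1.99 Å to 2.15 Å, the card's estimate is 2.06 Å, the calculated length 2.14 Å; for C4-O1 the card's middle eight tenths run from 1.87 Å to 2.05 Å, the card's estimate is 1.98 Å, the calculated length 1.91 Å. Judged by how far the bond changes have come, the transition state is central.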